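Two bonds have to break in `CC[C@@H]1[C@@H]([N+](=O)[O-])[C@H:9]2[CH:1]=[N:2][C@:3]1(C)[N:5]=[N:7]2>>CC[C@@H]1[C@@H]([N+](=O)[O-])[CH:9]=[CH:1][N:2]=[C:3]1C.[N:7]#[N:5]`: C3-N5 and N7-C9. No new bond forms between atoms that start out apart. The step drawn here, read from left to right, is a retro-Diels-Alder loss of dinitrogen from the bicyclic adduct of an azine and an alkene.

I start with the drawing of the reactant, `CC[C@@H]1[C@@H]([N+](=O)[O-])[C@H:9]2[CH:1]=[N:2][C@:3]1(C)[N:5]=[N:7]2`. The nitrogens N5 and N7 are doubly bonded to each other and bridge C3 and C9. C3 carries a methyl group and is joined to N2 and to the ring carbon with the ethyl group. C9 carries a hydrogen and is joined to C1 and to the ring carbon with the nitro group. C1 and N2 share a double bond.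

Pull the bridge out and the drawing has to be redone. N5-N7 rises to a triple bond, and that pair of atoms leaves as `N#N`. C3-N2 rises to a double bond. C9-C1 rises to a double bond. C1-N2 drops to a single bond. What stays behind is `CC[C@H]1C(C)=NC=C[C@@H]1[N+](=O)[O-]`, a six-membered ring with one nitrogen in it and the ethyl and nitro groups on neighbouring ring carbons. Those two carbons carry none of the changing bonds.

That leaves the questions anyone planning to work with this compound will ask. How high is the climb to the transition state? Where on the path does that transition state lie? Do C3-N5 and N7-C9 let go together, or one after the other? Is there a stopping place anywhere on the way to dinitrogen? And how much energy is still to come at the last place we stop to look?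

First, the ground rules for the numbers. The level is B3LYP-D3(BJ)/def2-SVP in the gas phase and the energies are given in electronic energy, unless something else is named; a barrier is counted from the minimum at the reactant end of the path. By bond order is meant the Wiberg bond order in the IAO basis, by charge the IAO charge.

The place to begin is the top of the climb. The transition state comes at 25% of the stretch of the path in which the bonds change. The two breaking bonds are the thing to look at there, each with its length and bond order. At 25% of the stretch of the path in which the bonds change the electronic energy at B3LYP-D3(BJ)/def2-SVP in the gas phase is 6.0 kcal/mol above the minimum at the reactant end of the path, with C3-N5 at 1.77 Å (bond order 0.60), N7-C9 at 1.84 Å (0.58). The climb for the step comes out as a barrier of 6.0 kcal/mol in electronic energy above the minimum at the reactant end of the path at B3LYP-D3(BJ)/def2-SVP in the gas phase. Beside it stands a barrier of 9.1 kcal/mol in electronic energy above the minimum at the reactant end of the path at ωB97M-V/def2-TZVP//B3LYP-D3(BJ)/def2-SVP in the gas phase.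

How far have the changes come at that top? Judged by how far the bond changes have come, the transition state is early. Do the two breaking bonds keep pace there? At the transition state, N7-C9 and C3-N5 are about equally far along. And where does each of them pass the midpoint of its own change? C3-N5 reaches half of its change at 35% of the stretch of the path in which the bonds change, and N7-C9 reaches half of its change at 32% of that stretch.

Now the question of a stopping place on the way. The path has a single stage.

The same two bonds are worth one more look, at the far side of the stretch, where the nitrogen pair and the ring are the two things to keep apart. What is left of C3-N5 and N7-C9 there? At 99% of the stretch of the path in which the bonds change the electronic energy at B3LYP-D3(BJ)/def2-SVP in the gas phase is 22.8 kcal/mol below the minimum at the reactant end of the path, with C3-N5 at 2.47 Å (bond order 0.05), N7-C9 at 2.53 Å (0.05). The point at 99% of that stretch is not the path's end: its energy stands 12.4 kcal/mol above the minimum at the product end of the path. The whole step has a reaction energy of -35.2 kcal/mol in electronic energy between the minima at the two ends of the path at B3LYP-D3(BJ)/def2-SVP in the gas phase.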